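In `c1(C2C[C@@H](N(C(=O)C)N=2)c2cccc(Oc3c(Cl)cc([c:6](n3)[Cl:1])Cl)c2)c(C)nc2ccccc2c1.c1[n-:9]ncc1>>n1c2ccccc2cc(c1C)C1=NN([C@@H](c2cc(Oc3n[c:6](c(Cl)cc3Cl)-[n:9]3nccc3)ccc2)C1)C(=O)C.[Cl-:1]`, the reacting carbon C6 belongs to a pyridine ring. It bears Cl1, and its two ring neighbours are the ring nitrogen and a carbon that carries a further chlorine. On the other side of the ring nitrogen stands a carbon bearing an oxygen, which links the pyridine ring to a benzene ring. A third chlorine sits on the pyridine carbon next to that oxygen-bearing carbon. The pyrazolide is a five-membered ring with two adjacent nitrogens. Its formal negative charge is drawn on N9, whose neighbours are the second ring nitrogen and a ring carbon. Between the two sides of the reaction, two bonds change: C6-N9 forms and C6-Cl1 breaks. The chlorine appears on the product side as chloride, and the pyrazole ring stands on C6 through N9.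

The change drawn is an attack of an anion at an aromatic carbon that bears a halogen.

What, then, does the transition state look like: how close is N9 to C6, and how long is the bond to Cl1? The optimised structure has C6-N9 measuring 1.97 Å and C6-Cl1 at 1.79 Å at the transition state. Beside these stand a C6-Cl1 distance of 1.73 Å at the reactant end of the path and a C6-N9 distance of 1.42 Å at the end of the path. How far has each bond changed in electronic terms? Here charges and Wiberg bond orders were computed with GFN2-xTB. The saddle point has a C6-N9 bond order of 0.41 in the transition state and a C6-Cl1 bond order of 0.91. Which partner supplies the electrons for the new bond? In the calculation, the pyrazolide has given up charge at the saddle point, and the substrate has taken up charge at the transition state.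

How large is the barrier, and how does the energy of the products compare? Both energies and geometries were produced by a neural network potential, OrbMol v2. Here gas-phase free energy (298 K, 1 atm, Grimme's treatment of low modes) is meant, counted from the two partners' complex, unless said otherwise. The calculation shows a barrier of 14.3 kcal/mol. For the step as a whole, it gives a -28.2 kcal/mol reaction energy, between the minima at either end, with the products still together as one complex. The barrier comes from a single initial conformer. The potential was trained to match ωB97M-V/def2-TZVPD. One shift fitted to DFT on related steps lowered the energy of the saddle point by three tenths of a kcal/mol.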